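`CC(C)(C)[N:3]=[N+:1]=[N-:2].COC[CH:7]=[CH2:6]>>COC[C@H:7]1[N:2]=[N:1][N:3](C(C)(C)C)[CH2:6]1`

`COC[N:3]=[N+:1]=[N-:2].COC[CH:7]=[CH2:6]>>COC[N:3]1[N:1]=[N:2][C@H:7](COC)[CH2:6]1`

Taken from left to right as drawn, the one reaction is a 1,3-dipolar cycloaddition of an azide to an alkene and so is the other.

The single change between the two structures is the group on N3: a tert-butyl group in the tert-butyl member, a methoxymethyl group in the methoxymethyl member. On the left-hand side of each reaction stand two separate molecules: an organic azide, its nitrogen chain running N3, N1, N2, and an alkene whose double bond joins the terminal methylene carbon C6 to C7, the carbon that bears the side chain. On the right-hand side stands one molecule, with a ring of five atoms in the sequence N3, N1, N2, C7, C6. In both reactions the right-hand side has two bonds that the left-hand side lacks: N3-C6 forms, and N2-C7 forms. N3-N1 drops to a single bond, and C6-C7 drops to a single bond. No connection between atoms is lost, and the formal charges drawn on N1 and N2 are gone. The group that is changed sits on N3 on each side, on an atom whose bonds change: at the end of the azide chain on the left-hand side, and on a ring nitrogen bonded to C6 on the right-hand side.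

Reactants and products keep the structures optimised at B3LYP-D3(BJ)/def2-SVP, at whichever level their energy is computed; one definition serves both members: right-hand side less left-hand side, taken between the separate, relaxed molecules of the two sides; the four reaction energies are electronic energies, computed for the gas phase; reaction energies are ranked with their signs, the more negative being the lower, and not ranked at 1.0 kcal/mol or less apart.

At B3LYP-D3(BJ)/def2-SVP the reaction energy of the tert-butyl member is -28.3 kcal/mol and that of the methoxymethyl member -33.9 kcal/mol; the difference comes to 5.6 kcal/mol, and the lower value belongs to the methoxymethyl member.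

Taken at B3LYP-D3(BJ)/def2-TZVP, the reaction energy is -20.5 kcal/mol in the tert-butyl member's case and -25.6 kcal/mol in the methoxymethyl member's, so that the methoxymethyl member lies 5.1 kcal/mol lower.

On paper, the methoxymethyl member's reaction forwards and the tert-butyl member's backwards add up to an exchange, whose energy is the methoxymethyl member's reaction energy less the tert-butyl member's.

The shifts from B3LYP-D3(BJ)/def2-SVP to B3LYP-D3(BJ)/def2-TZVP are +7.8 kcal/mol (the tert-butyl member) and +8.3 kcal/mol (the methoxymethyl member): the difference goes from -5.6 kcal/mol to -5.1 kcal/mol, a change of 0.5 kcal/mol.

For 490 pairs from 505 reactions of the class, the median shift of a reaction energy is 6.8 kcal/mol in size, the median change of a difference 0.4 kcal/mol; eight in ten differences change by 0.9 kcal/mol or less; a lower member can be named at B3LYP-D3(BJ)/def2-SVP in 350 pairs: at B3LYP-D3(BJ)/def2-TZVP the same member is lower in 299, the other in 1, and the call is too close in 50; this pair was itself counted.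

If the pair is a new one of this class, estimate the difference at B3LYP-D3(BJ)/def2-TZVP by the one at B3LYP-D3(BJ)/def2-SVP; eight times out of ten the two lie within 0.9 kcal/mol; of the 350 ranked pairs the ranking survives in 299; for a single reaction energy the median shift is 6.8 kcal/mol, two times the difference's 0.4 kcal/mol or more; the accuracy of either level is not what these counts test.

Carried over unchanged, this pair's difference would be off by 0.5 kcal/mol, within the 0.9 kcal/mol allowed; at B3LYP-D3(BJ)/def2-SVP as at B3LYP-D3(BJ)/def2-TZVP, the lower reaction energy belongs to the methoxymethyl member.

How often such an estimate holds was counted on some computed cases of the class; for further cases it may hold less often.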